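Let us put the reactant on the board, `O[CH:8](O)CC([CH:4]=[O:2])[NH2:9]`, and simply read what sits where. C8 carries two hydroxyl groups, one hydrogen, H8, and a methylene group. That methylene leads to a carbon that bears the amino nitrogen N9 and the aldehyde carbon C4, and C4 is doubly bonded to O2. Now the product beside it, `O[C:8]1(O)C[C@@H]([NH3+:9])[C@@H:4]1[O-:2]`. C8 has kept both hydroxyl groups and has given up H8. N9 holds three hydrogens and a positive formal charge, O2 a negative one. C8 and C4 are joined to each other, so a four-membered carbon ring has closed.

Reading the changes off the two drawings, we get four of them. C8-H8 breaks. N9-H8 forms. C8-C4 forms. C4-O2 drops to a single bond. All of this happens in the same step, and at the saddle point the reacting atoms form a ring of five atoms.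

What do we want to know? How high is the climb from the reactant to that saddle point? Where does the charge-separated product lie against the reactant? And how much does each answer move when we keep the structures and change only the level at which the energy is evaluated?

Before any number goes on the board, the convention: energies are given in electronic energy at B3LYP-D3(BJ)/def2-SVP in the gas phase, unless something else is named, and a barrier is counted from the minimum at the reactant end of the path. For the climb the calculation gives a barrier of 70.9 kcal/mol in electronic energy above the minimum at the reactant end of the path at B3LYP-D3(BJ)/def2-SVP in the gas phase. For the product side it gives a reaction energy of 47.1 kcal/mol in electronic energy between the minima at the two ends of the path at B3LYP-D3(BJ)/def2-SVP in the gas phase.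

Now we go through the other levels, each a single point on those same optimised structures. We begin with the nearest relative by name. There the calculation gives a barrier of 72.6 kcal/mol in electronic energy above the minimum at the reactant end of the path at B3LYP/def2-SVP//B3LYP-D3(BJ)/def2-SVP in the gas phase. As for the shift, set against B3LYP-D3(BJ)/def2-SVP, B3LYP/def2-SVP//B3LYP-D3(BJ)/def2-SVP raises the barrier, counted from the minimum at the reactant end of the path, by 1.7 kcal/mol, both in electronic energy in the gas phase. The product end comes with a reaction energy of 48.3 kcal/mol in electronic energy between the minima at the two ends of the path at B3LYP/def2-SVP//B3LYP-D3(BJ)/def2-SVP in the gas phase.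

Next on the board is the level that changes both the name in front and the basis set behind. Here the calculation gives a barrier of 74.8 kcal/mol in electronic energy above the minimum at the reactant end of the path at M06-2X/def2-TZVP//B3LYP-D3(BJ)/def2-SVP in the gas phase. Against our starting number, set against B3LYP-D3(BJ)/def2-SVP, M06-2X/def2-TZVP//B3LYP-D3(BJ)/def2-SVP raises the barrier, counted from the minimum at the reactant end of the path, by 3.9 kcal/mol, both in electronic energy in the gas phase. For the two ends of the path it gives a reaction energy of 47.9 kcal/mol in electronic energy between the minima at the two ends of the path at M06-2X/def2-TZVP//B3LYP-D3(BJ)/def2-SVP in the gas phase.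

One level remains, with the same basis set as the one just used. The calculation gives a barrier of 73.8 kcal/mol in electronic energy above the minimum at the reactant end of the path at ωB97M-V/def2-TZVP//B3LYP-D3(BJ)/def2-SVP in the gas phase. For the product end it gives a reaction energy of 46.3 kcal/mol in electronic energy between the minima at the two ends of the path at ωB97M-V/def2-TZVP//B3LYP-D3(BJ)/def2-SVP in the gas phase. And for the shift, set against B3LYP-D3(BJ)/def2-SVP, ωB97M-V/def2-TZVP//B3LYP-D3(BJ)/def2-SVP raises the barrier, counted from the minimum at the reactant end of the path, by 2.9 kcal/mol, both in electronic energy in the gas phase.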